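We have `COC(=O)[CH:3]=[N+:5]=[N-:1].CC(=O)OCC[C:8]#[CH:2]>>COC(=O)[C@H:3]1[N:5]=[N:1][CH:2]=[C:8]1CCOC(C)=O` on the board. Let us begin with what sits on the reacting atoms. C3 bears the ester group and one hydrogen, and it is bonded to N5, which is bonded in turn to the terminal nitrogen N1. On the other partner, C2 is the terminal alkyne carbon with its hydrogen, and C8 carries a chain of two methylene groups ending in an acetate group.

The step drawn here, read from left to right, is a 1,3-dipolar cycloaddition of a diazo compound to an alkyne.

Two new bonds have to appear, C3-C8 and N1-C2, and the product has a five-membered ring made of C3, N5, N1, C2 and C8. In that ring C3-N5 drops to a single bond and C8-C2 drops to a double bond.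

How hard should this be? The forecaster reasoned that the ester group pulls electron density out of the dipole. It expected a less nucleophilic diazo carbon, and it thought the chain on the alkyne would do little to polarise the triple bond. The forecaster judged that joining the ester-bearing carbon to the substituted carbon C8 would cost some room and raise the barrier slightly. The s-trans ester was expected to give up a little favourable alignment with the developing ring. For the overall change, the forecaster reasoned that trading a triple bond and a delocalised dipole for two new sigma bonds and a ring should be strongly downhill, while it also judged that the ester would lose its conjugation with the diazo group.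

Now we need energies, and we fix the setting, unless another is named: electronic energy, ωB97M-V/def2-TZVP//B3LYP-D3(BJ)/def2-SVP, the gas phase, with a barrier measured from the separated molecules. The calculation gives a 19.4 kcal/mol barrier above the separated molecules, in electronic energy at ωB97M-V/def2-TZVP//B3LYP-D3(BJ)/def2-SVP in the gas phase. On that climb, the blind forecast of 20.0 kcal/mol for the barrier in electronic energy above the separated molecules at ωB97M-V/def2-TZVP//B3LYP-D3(BJ)/def2-SVP in the gas phase turned out 0.6 kcal/mol too high, which counts as a hit.

Next we ask where the count starts. Taken from the complex, the same saddle point stands at a 26.5 kcal/mol barrier above the complex of the two partners, in electronic energy at ωB97M-V/def2-TZVP//B3LYP-D3(BJ)/def2-SVP in the gas phase.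

Then we turn to the level of theory, and the barrier in electronic energy above the separated molecules in the gas phase, always with the saddle point and the minima on both sides as optimised at B3LYP-D3(BJ)/def2-SVP, comes to 13.6 kcal/mol at B3LYP-D3(BJ)/def2-SVP, 18.4 kcal/mol at B3LYP-D3(BJ)/def2-TZVP, 13.4 kcal/mol at PBE0-D3(BJ)/def2-SVP, 22.0 kcal/mol at ωB97X-D/def2-TZVP and 19.4 kcal/mol at ωB97M-V/def2-TZVP. We take the shifts one at a time. First, with B3LYP-D3(BJ)/def2-SVP as the reference, B3LYP-D3(BJ)/def2-TZVP//B3LYP-D3(BJ)/def2-SVP gives a barrier, counted from the separated molecules, that is 4.8 kcal/mol higher, in electronic energy in the gas phase. Next, with B3LYP-D3(BJ)/def2-SVP as the reference, ωB97X-D/def2-TZVP//B3LYP-D3(BJ)/def2-SVP gives a barrier, counted from the separated molecules, that is 8.4 kcal/mol higher, in electronic energy in the gas phase. And for the remaining functional, with B3LYP-D3(BJ)/def2-SVP as the reference, PBE0-D3(BJ)/def2-SVP//B3LYP-D3(BJ)/def2-SVP moves the barrier, counted from the separated molecules, by no more than 0.2 kcal/mol, in electronic energy in the gas phase: the two values count as about the same.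

Now to where the step leads. The path ends with a reaction energy that comes to -40.6 kcal/mol between the minima at the two ends of the path, in electronic energy at ωB97M-V/def2-TZVP//B3LYP-D3(BJ)/def2-SVP in the gas phase. The same path also carries a reaction energy that comes to -36.7 kcal/mol between the minima at the two ends of the path, in electronic energy at B3LYP-D3(BJ)/def2-SVP in the gas phase. We also note a reaction energy that comes to -49.5 kcal/mol between the separate, relaxed molecules of the two sides, in electronic energy at ωB97M-V/def2-TZVP//B3LYP-D3(BJ)/def2-SVP in the gas phase. The blind forecast of -44.0 kcal/mol for the reaction energy in electronic energy between the separate, relaxed molecules of the two sides at ωB97M-V/def2-TZVP//B3LYP-D3(BJ)/def2-SVP in the gas phase turned out 5.5 kcal/mol too high.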